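`COC(=O)C[C:8](=[CH2:7])[CH2:9][S:4][C:2]#[N:1]>>COC(=O)C[C:8]([CH2:7][N:1]=[C:2]=[S:4])=[CH2:9]`

`C[C:8](=[CH2:7])[CH2:9][S:4][C:2]#[N:1]>>C[C:8]([CH2:7][N:1]=[C:2]=[S:4])=[CH2:9]`

The two reactions drawn here belong to one class: read from left to right, each is a [3,3]-sigmatropic rearrangement of an allylic cyanate or thiocyanate to an isocyanate or isothiocyanate.

The single change between the two structures is the group on C8: a (methoxycarbonyl)methyl group in the (methoxycarbonyl)methyl member, a methyl group in the methyl member. Each reactant is an allylic thiocyanate. Its cyano carbon C2 is triple-bonded to N1 and joined through sulfur, S4, to the methylene carbon C9; C9 is bonded to C8, which carries a double bond to the terminal methylene carbon C7. In both members, N1-C7 forms and S4-C9 breaks in the same step. C2-S4 rises to a double bond, C9-C8 rises to a double bond, and C8-C7 drops to a single bond, while N1-C2, drawn triple in the reactant, is drawn double in the product. The varied group stands on C8, an atom that belongs to neither the forming nor the breaking bond and lies next to both C7 and C9, the two carbons at which those bonds change. In the (methoxycarbonyl)methyl member, a methylene carbon links C8 to the ester group, whose carbonyl carbon stands two bonds from C8. Each product is an allylic isothiocyanate: N1 is bonded to C7, C2 lies between N1 and S4 with a double bond to each, and C9 is the terminal methylene carbon, double-bonded to C8, which carries the varied group.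

A barrier means, for both members, the height above the reactant at its lowest located minimum; gaps of 1.0 kcal/mol or less are left uncalled; all barriers here are electronic energies in the gas phase; no structure is optimised anew for either level: the geometries are those of B3LYP-D3(BJ)/def2-SVP. At B3LYP-D3(BJ)/def2-SVP the calculation gives 19.9 kcal/mol for the (methoxycarbonyl)methyl member and 19.3 kcal/mol for the methyl member: 0.6 kcal/mol apart, and so too close to call. At B3LYP-D3(BJ)/def2-TZVP the barrier is 21.3 kcal/mol for the (methoxycarbonyl)methyl member and 19.9 kcal/mol for the methyl member; between the two lies a gap of 1.4 kcal/mol, the methyl member being the lower. Going from B3LYP-D3(BJ)/def2-SVP to B3LYP-D3(BJ)/def2-TZVP, the barrier of the (methoxycarbonyl)methyl member moves by +1.4 kcal/mol, that of the methyl member by +0.6 kcal/mol: the gap (the methyl member's barrier less the (methoxycarbonyl)methyl member's) goes from -0.6 kcal/mol to -1.4 kcal/mol and so moves by 0.8 kcal/mol. With 206 pairs of 148 reactions of this class counted, barriers move by 2.0 kcal/mol in the median, gaps by 0.4 kcal/mol, each taken without its sign; in eight of ten pairs the gap moves by 0.7 kcal/mol at most; the order that is called at B3LYP-D3(BJ)/def2-SVP, in 141 pairs, stands at B3LYP-D3(BJ)/def2-TZVP in 134, is turned round in none and is too close to call in 7; this pair is one of those counted. For a further pair of this class, the gap at B3LYP-D3(BJ)/def2-SVP carries over to B3LYP-D3(BJ)/def2-TZVP as it is, within 0.7 kcal/mol in eight cases of ten; a barrier by itself moves by 2.0 kcal/mol in the median, at least twice as far as a gap (0.4 kcal/mol); how true either level is lies outside these numbers. Worked on this pair: a move of 0.8 kcal/mol, beyond the 0.7 kcal/mol that eight of ten keep; the order of the two is too close to call at B3LYP-D3(BJ)/def2-SVP and called at B3LYP-D3(BJ)/def2-TZVP, with the methyl member the lower.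

How often such an estimate holds was counted on some computed cases of the class; for further cases it may hold less often.

B3LYP-D3(BJ)/def2-TZVP puts the barriers too low: on the same geometries ωB97M-V/def2-TZVP gives 27.4 kcal/mol for the methyl member and 28.7 kcal/mol for the (methoxycarbonyl)methyl member.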